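`N#CC[C:9]1=[CH:3][C@@H:2](c2ccccc2)[N:5]=[N:1][CH2:8]1>>N#CC[C:9](/[CH:3]=[CH:2]/c1ccccc1)=[CH2:8].[N:5]#[N:1]`

`CC(=O)[C:9]1=[CH:3][C@H:2](c2ccccc2)[N:5]=[N:1][CH2:8]1>>CC(=O)[C:9](/[CH:3]=[CH:2]/c1ccccc1)=[CH2:8].[N:5]#[N:1]`

The two reactions drawn here belong to one class: read from left to right, each is a retro-Diels-Alder loss of dinitrogen from a 3,6-dihydropyridazine to a diene.

The single change between the two structures stands on C9: the cyanomethyl member carries there a methylene carbon linked to a cyano group, and the acetyl member a carbonyl carbon bearing a methyl group. Each reactant is a six-membered ring of four carbons and two nitrogens. Around this ring the atoms run C9, C3, C2, N5, N1, C8 and back to C9, with one double bond between C3 and C9 and another between N1 and N5. C2 bears the phenyl group and one hydrogen, and C8 is a methylene carbon bonded to N1 and C9.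

In both members two bonds break, C2-N5 and C8-N1, and no bond forms between atoms that are unbonded in the reactant. C3-C9 drops to a single bond, while C2-C3 and C9-C8 each rise to a double bond. N1-N5 becomes a triple bond.

C9 breaks no bond of its own. It stands directly next to C8, whose bond to N1 breaks, and C3 separates it from C2, whose bond to N5 breaks. The atoms of the varied group belong to none of the bonds that break.

The products are dinitrogen and a diene with the carbon chain C8, C9, C3, C2. C8 is its terminal methylene, C9 bears the varied group, and C2 bears the phenyl group, drawn trans to C9 across C2-C3.

The two barriers have the same kind of zero: the reactant at its lowest located minimum; every barrier below is an electronic energy in the gas phase; gaps of 1.0 kcal/mol or less are left uncalled; the geometries come from B3LYP-D3(BJ)/def2-SVP for both levels.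

For the cyanomethyl member the barrier at M06-2X/def2-TZVP is 9.8 kcal/mol, for the acetyl member it is 6.7 kcal/mol: the two lie 3.1 kcal/mol apart, and the acetyl member has the lower barrier.

At ωB97M-V/def2-TZVP one finds a barrier of 10.9 kcal/mol for the cyanomethyl member and of 8.1 kcal/mol for the acetyl member, a gap of 2.8 kcal/mol with the acetyl member as the lower.

From M06-2X/def2-TZVP to ωB97M-V/def2-TZVP the cyanomethyl member's barrier moves by +1.1 kcal/mol and the acetyl member's by +1.4 kcal/mol; the gap between the two, counted as the acetyl member's barrier less the cyanomethyl member's, changes from -3.1 kcal/mol to -2.8 kcal/mol, by 0.3 kcal/mol.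

Across 315 counted pairs of 253 reactions in this class, a gap moves by 0.2 kcal/mol in the median where a barrier moves by 1.1 kcal/mol (sizes alone), and by 0.3 kcal/mol or less in eight pairs of ten; counted over the 146 pairs whose gap is called at M06-2X/def2-TZVP: the same order at ωB97M-V/def2-TZVP in 133, the other order in none, too close to call in 13; the count takes in this pair too.

For a further pair of this class, what the gap is at M06-2X/def2-TZVP serves as the estimate at ωB97M-V/def2-TZVP, and eight of ten stay within 0.3 kcal/mol of that; against a gap's 0.2 kcal/mol, a barrier's own median move is 1.1 kcal/mol: twice as much or more; what is counted is what the change of level does to a pair's gap, not the error of either level.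

For this pair the gap's move is 0.3 kcal/mol: within the 0.3 kcal/mol that covers eight cases of ten; and the order stands: the lower barrier is the acetyl member's at M06-2X/def2-TZVP and at ωB97M-V/def2-TZVP.

How often such an estimate holds was counted on some computed cases of the class; for further cases it may hold less often.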